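`CC(=O)OC[C@:2]1(C(F)(F)F)[CH2:4][C:8](=O)[O:7]1`

The bonds to watch are C4-C2, O7-C8, C4-C8 and C2-O7, in this reaction: `CC(=O)OC[C@:2]1(C(F)(F)F)[CH2:4][C:8](=O)[O:7]1>>CC(=O)OC[C:2](C(F)(F)F)=[O:7].O=[C:8]=[CH2:4]`. As drawn, from left to right, this step is a [2+2] cycloreversion of a beta-lactone to a ketene and a carbonyl compound.

What do you have on the left? One molecule, `CC(=O)OC[C@:2]1(C(F)(F)F)[CH2:4][C:8](=O)[O:7]1`, whose ring has four atoms: C2, C4, C8 and O7. Let us walk round that ring. C2 carries no hydrogen, and it is the stereocentre of the molecule as drawn. Its four bonds go to O7, to C4, to a trifluoromethyl group and to a methylene group whose oxygen belongs to an acetate ester. Next comes C4, the ring's methylene carbon, bound to C2 and to C8. Then C8, the carbonyl carbon of the lactone, which bears a doubly bonded oxygen outside the ring and a single bond to O7. O7 closes the ring by bridging C8 and C2.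

Which bonds are lost? Two of them: C4-C2 breaks, a carbon-carbon bond, and O7-C8 breaks, the ester bond of the ring. Opposite bonds of the ring are the ones that go, and the ring falls into two pieces.

What stands on the right? Two molecules, `CC(=O)OC[C:2](=[O:7])C(F)(F)F` and `[CH2:4]=[C:8]=O`. C2-O7 rises to a double bond: C2 is now a ketone carbon, bearing O7, the trifluoromethyl group and the acetate-bearing methylene group, and it is no longer a stereocentre. C4-C8 rises to a double bond: C4 is the methylene end of the ketene, and C8 keeps its oxygen from the lactone carbonyl.

Counted from the reactant at its lowest located minimum: electronic energies, gas phase, geometries from B3LYP-D3(BJ)/def2-SVP throughout. At B3LYP-D3(BJ)/def2-SVP this step's barrier is 54.5 kcal/mol, at ωB97M-V/def2-TZVP 54.3 kcal/mol: a move by -0.2 kcal/mol. The class's own record, 161 steps computed alike: a median move of +5.4 kcal/mol, eight of ten from +3.5 kcal/mol to +7.9 kcal/mol: this step lies under the lower end of that span. What to allow for on a next step of this class computed alike: 2.5 kcal/mol around the barrier at B3LYP-D3(BJ)/def2-SVP with the class's median added, as in eight of ten or more of these steps. On this step itself 54.5 kcal/mol with the median added gives 59.9 kcal/mol, 5.6 kcal/mol from the 54.3 kcal/mol at ωB97M-V/def2-TZVP: outside that allowance.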